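How high is the barrier in this one step? The reaction as drawn is `c1(cc(c[c:7]c1OC[CH:3]=[CH2:4])/C=C1\SC(NC1=O)=S)[N+]([O-])=O>>C(=C1\C(=O)NC(=S)S1)/c1c[c:7]2[CH2:4][CH:3]COc2c(c1)[N+](=O)[O-]`. The step is a closure of a six-membered ring by an aryl radical at an allyl group.

Start with the structures. C7 is the ring carbon that carries the unpaired electron, and it stands beside the ring carbon bearing the oxygen of the allyl group. That oxygen is joined to a methylene, the methylene to C3, and C3 to the terminal carbon C4 by a double bond. On the other side of the oxygen-bearing carbon sits the nitro group. Opposite that carbon in the ring stands the carbon with the side chain that holds the five-membered ring with its two sulfur atoms. One new bond is needed: C4-C7 forms. Nothing breaks, and C4-C3 drops to a single bond, which leaves the unpaired electron on C3 in the product.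

The double bond gives the reference, with C4-C3 measuring 1.32 Å at the path's start. Now the transition state: how close does C4 come to C7, and how long is the bond between C4 and C3? The optimised structure shows C4-C7 of length 2.32 Å in the transition state, with C4-C3 of length 1.35 Å at the saddle. The closed ring shows C4-C7 of length 1.51 Å at the path's end, with C4-C3 measuring 1.48 Å at the product end of the path.

Now the energy. One word on the convention: values are gas-phase electronic energy, measured from the minimum at the start of the path. The coordinates and energies are those of a neural network potential named OrbMol v2. The climb comes out as a 5.2 kcal/mol barrier. And where does the product lie? The ring closure comes with a -39.0 kcal/mol reaction energy between the path's two minima. The barrier is that of one initial conformer. The potential mimics ωB97M-V/def2-TZVPD.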